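`CC(=O)N(C)[C:7]1=[CH:5][C:10](=[O:2])[C:4](=[O:6])[O:9]1`

Two bonds have to break here, O9-C4 and C4-C10, and none forms as drawn. The reactant `CC(=O)N(C)[C:7]1=[CH:5][C:10](=[O:2])[C:4](=[O:6])[O:9]1` holds a five-membered ring. Cutting those two bonds takes C4 out of it with O6, and that pair leaves as carbon monoxide, `[C-:4]#[O+:6]`. What stays behind is the open chain `CC(=O)N(C)[C:7](=[O:9])[CH:5]=[C:10]=[O:2]`. Its atoms have to rearrange their bonds: O9-C7 rises to a double bond, C10-C5 rises to a double bond, and C5-C7 drops to a single bond. C4-O6 ends as the triple bond of the departing molecule.

How high is the saddle point of this step? A careful reader has to ask something else alongside that: high in which energy, and measured from which point? One saddle point can carry several correct numbers, and each of them has to come with its kind of energy named. What follows is electronic energy at ωB97M-V/def2-TZVP on geometries from B3LYP-D3(BJ)/def2-SVP in the gas phase wherever nothing else is named, with each barrier counted from the reactant at its lowest located minimum. On that footing the step has a barrier in electronic energy above the reactant at its lowest located minimum at ωB97M-V/def2-TZVP//B3LYP-D3(BJ)/def2-SVP in the gas phase that comes to 22.9 kcal/mol.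

What is the figure once zero-point energy is counted? The step then carries a barrier in electronic energy with zero-point energy above the reactant at its lowest located minimum at ωB97M-V/def2-TZVP//B3LYP-D3(BJ)/def2-SVP in the gas phase that comes to 20.3 kcal/mol. The enthalpy of activation is the enthalpy of the saddle point minus that of the reactant, with thermal energy and the pressure-volume term included alongside the electronic and zero-point energy. For this step the calculation arrives at a barrier in enthalpy above the reactant at its lowest located minimum at ωB97M-V/def2-TZVP//B3LYP-D3(BJ)/def2-SVP in the gas phase that comes to 20.9 kcal/mol.

Free energy is the next thing to ask for. Here the step has a barrier in free energy (harmonic, 1 atm) above the reactant at its lowest located minimum at ωB97M-V/def2-TZVP//B3LYP-D3(BJ)/def2-SVP in the gas phase that comes to 19.2 kcal/mol. Does the handling of the low modes matter? Their treatment after Grimme brings a barrier in free energy (low modes after Grimme, 1 atm) above the reactant at its lowest located minimum at ωB97M-V/def2-TZVP//B3LYP-D3(BJ)/def2-SVP in the gas phase that comes to 19.5 kcal/mol.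

One question remains: what does the standard state do? With the other standard state the harmonic treatment has a barrier in free energy (harmonic, 1 M) above the reactant at its lowest located minimum at ωB97M-V/def2-TZVP//B3LYP-D3(BJ)/def2-SVP in the gas phase that comes to 19.2 kcal/mol, and the treatment after Grimme has a barrier in free energy (low modes after Grimme, 1 M) above the reactant at its lowest located minimum at ωB97M-V/def2-TZVP//B3LYP-D3(BJ)/def2-SVP in the gas phase that comes to 19.5 kcal/mol.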